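At the reactant end of the path, before any bond has started to change, there is a single molecule, `O=[N+]([O-])[C@@H]1C=CCS1(=O)=O`, and the step as drawn takes it apart: `O=[N+]([O-])[C@@H:2]1[CH:8]=[CH:3][CH2:6][S:5]1(=O)=O>>O=[N+]([O-])/[CH:2]=[CH:8]/[CH:3]=[CH2:6].O=[S:5]=O`. The step drawn here, read from left to right, is a cheletropic loss of sulfur dioxide from a 3-sulfolene to a diene.

Walk round the ring of the drawn reactant. It has five atoms: four carbons and one sulfur. S5 carries two oxygens, each doubly bonded, and these two oxygens stay on sulfur from start to finish. S5 is joined to two ring carbons, C2 and C6. From C2 the ring runs to C8, on to C3, on to C6 and back to S5. The one carbon-carbon double bond of the ring lies between C8 and C3.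

The two carbons held by sulfur differ as drawn. C2 carries the nitro group and one hydrogen, and it is a stereocentre. C6 is a methylene carbon with two hydrogens and no other group. C8, the alkene carbon next to C2, carries one hydrogen, and so does C3, the alkene carbon next to C6. The nitro group therefore stands on one of the two carbons bonded to sulfur, with the alkene on its other side.

Two bonds break: C2-S5 and C6-S5. Both belong to the same sulfur, and losing them frees S5 with its two oxygens as `O=S=O`. What stays behind is a chain of four carbons in the order C2, C8, C3, C6. No atom of that chain takes a new partner; the change lies in the bonding between atoms already joined. C2-C8 rises to a double bond. C3-C6 rises to a double bond. C8-C3 drops to a single bond.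

The chain ends as `[CH2:6]=[CH:3]/[CH:8]=[CH:2]/[N+](=O)[O-]`. The nitro group is still on C2, which now stands at one end of the diene, and C6 is the methylene end at the other. C2 has three neighbours in the product, nitrogen, hydrogen and C8, and its stereocentre is gone. The C2-C8 double bond is drawn trans. Every hydrogen stays on its carbon: one each on C2, C8 and C3, two on C6. The nitro group itself stays intact, with its formal plus charge on nitrogen and its formal minus charge on one oxygen.

A bond's progress is the share made of its change in Wiberg bond order from end to end of the path; the energies, electronic, in the gas phase, at B3LYP-D3(BJ)/def2-SVP, count from the minimum at the reactant end of the path. This step's barrier is 17.3 kcal/mol and its reaction energy -2.7 kcal/mol. The saddle point in numbers: C2-S5 2.38 Å (bond order 0.29) and C6-S5 2.21 Å (bond order 0.41). The 408 steps of its class, computed alike, have a median of 54% for how far the two breaking bonds have come at the saddle point, and eight of ten lie between 50% and 58%; here it is 51% on the mean: this step lies at the lower edge of that span, within a point of its end. Up to a reaction energy of +1.1 kcal/mol, their median, these steps make up the half with the lower reaction energies, with saddle points at a median of 54%; the other half at 55%: within a point of each other: in this class the two halves do not part; this step is of the half with the lower reaction energies. Three classes computed alike, in the order of their median reaction energies, each with that median and with the median of how far the bonds have come at its saddle points: 57 steps of the kind a 1,3-dipolar cycloaddition of an azomethine imine to an alkyne: -58.7 kcal/mol, 24%; 434 steps of the kind a 1,3-dipolar cycloaddition of an azide to an alkene: -21.0 kcal/mol, 35%; this step's own class, 408 steps: +1.1 kcal/mol, 54%. Eight of ten or more of the steps of this step's class keep within 4 points of its median; allow for as much on a next step of the class. B3LYP-D3(BJ)/def2-SVP puts this step's barrier too low: on the same geometries ωB97M-V/def2-TZVP gives 30.7 kcal/mol. For steps of this kind ωB97M-V/def2-TZVP puts the reaction energy about 13 kcal/mol higher than B3LYP-D3(BJ)/def2-SVP does, which would make it about +10 kcal/mol for this step. In electronic energy the step is therefore uphill, not downhill. At ωB97M-V/def2-TZVP the median reaction energy for this step's class would be about +14 kcal/mol in place of +1.1 kcal/mol.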